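Let us take this case slowly, and begin with what you can read off the drawings. The one partner is `[CH:3]#[N+:2][CH2-:9]`: three heavy atoms in a row, with C3 at one end carrying a single hydrogen, N2 in the middle with a formal positive charge, and the methylene carbon C9 at the other end with a formal negative charge. The other partner is the alkene `C[C:7](C1CC1)=[CH2:4]`. Look at its two ends. C4 is a plain methylene end with nothing but hydrogens on it. C7 carries a methyl group and a cyclopropyl ring, and no hydrogen at all.

What does the product look like? It is `C[C@@:7]1(C2CC2)[CH:3]=[N:2][CH2:9][CH2:4]1`, a five-membered ring. C3-C7 forms and C9-C4 forms. C7-C4, drawn double in the alkene, drops to a single bond, and C3-N2 drops from a triple to a double bond. In the product C7 holds four carbon neighbours: the methyl group, the cyclopropyl ring, C3 and C4. The cyclopropyl ring is drawn unchanged on both sides.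

That leaves you with questions which the drawings cannot answer. Do the two new bonds change together or one after the other? Where on the path does the transition state lie? How high is the barrier?

You need two conventions for what comes. For the bonds, charges are IAO charges and bond orders are Wiberg bond orders in the IAO basis. For the energies, the level is B3LYP-D3(BJ)/def2-SVP in the gas phase and the energies are given in electronic energy, unless something else is named; a barrier is counted from the complex of the two partners.

Now walk along the path from the reactant end, and keep your eyes on the two gaps between the partners, the one at the substituted carbon C7 and the one at the methylene end C4. In the calculation, 26% into the stretch of the path in which the bonds change, the electronic energy at B3LYP-D3(BJ)/def2-SVP in the gas phase stands at 11.4 kcal/mol above the complex of the two partners; C3-C7 is 2.49 Å long (bond order 0.17), C9-C4 is 2.51 Å long (0.19).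

Where is the top of the climb? The computed path has it close by: the transition state lies at 33% of the stretch of the path in which the bonds change. Its height comes out as an 11.9 kcal/mol barrier in electronic energy above the complex of the two partners at B3LYP-D3(BJ)/def2-SVP in the gas phase. A second level on the same geometry gives a 13.6 kcal/mol barrier in electronic energy above the complex of the two partners at ωB97M-V/def2-TZVP//B3LYP-D3(BJ)/def2-SVP in the gas phase.

And the order of the two bonds, with such different groups on C7 and C4? Followed over the whole stretch, along the path C9-C4 and C3-C7 change together.

What is left to look at? Go to the product end and ask how the same two contacts stand there, and where the energy has gone. Close to the end of the computed path, 96% into the stretch of the path in which the bonds change, the electronic energy at B3LYP-D3(BJ)/def2-SVP in the gas phase stands at 47.3 kcal/mol below the complex of the two partners; C3-C7 is 1.73 Å long (bond order 0.89), C9-C4 is 1.71 Å long (0.95).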